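`C=C(C)[N:5](O)[CH2:7][CH2:9]C`

What sits at the reacting atoms? Nitrogen N5 carries a hydroxyl group and an isopropenyl group, and C7, a methylene carbon on N5, is joined to C9, another methylene carbon that bears a methyl group. The step is drawn as `C=C(C)[N:5](O)[CH2:7][CH2:9]C>>[H]/[C-:7]=[N+:5](\O)C(=C)C.C[CH3:9]`. In this step, as in every member of its class, a carbon-hydrogen bond forms, a carbon-carbon bond breaks, a carbon-hydrogen bond breaks and a carbon-nitrogen single bond becomes a double bond; the members are steps that start from one molecule, all from two public data sets and recomputed here. For the class it counts which bonds change and which of them share an atom, nothing else in the molecule; no member has more than 10 non-hydrogen atoms.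

Which bonds change, and between which named atoms? C7 gives up both H7 and C9: the C7-H7 bond breaks and the C7-C9 bond breaks. C9 takes up H7, and the C9-H7 bond forms. The C7-N5 bond, a single bond in the reactant, rises to a double bond.

What does the one reactant become? It gives two molecules. One is ethane, in which C9 is a methyl carbon bearing the former H7. The other is new at C7 and N5: C7 bears a single hydrogen and a formal negative charge, and N5 bears a formal positive charge and the double bond to C7.

What do the reacting atoms form at the saddle point? C7, H7 and C9 form a ring of three atoms there, and N5 lies outside it.

Both barriers are electronic energies in the gas phase, counted from the minimum at the reactant end of the path, on geometries from B3LYP-D3(BJ)/def2-SVP. +0.6 kcal/mol: by so much this step's barrier moves from B3LYP/def2-SVP, 74.1 kcal/mol, to B3LYP-D3(BJ)/def2-SVP, 74.7 kcal/mol. For that change the class's median is 0.0 kcal/mol over 94 steps computed alike; eight of ten lie between -0.5 kcal/mol and +0.4 kcal/mol; this step lies over the upper end of that span. In the median the class hardly moves, by 0.0 kcal/mol: what matters is the allowance; the barrier at B3LYP-D3(BJ)/def2-SVP of a next step computed alike is estimated by its barrier at B3LYP/def2-SVP with the class's median added, give or take 0.5 kcal/mol: it held in eight of ten or more of these steps. This step itself: 74.1 kcal/mol at B3LYP/def2-SVP against 74.7 kcal/mol at B3LYP-D3(BJ)/def2-SVP, 0.6 kcal/mol apart; with the median added 74.1 kcal/mol, 0.6 kcal/mol apart: outside the allowance. This step is itself among the 94 steps counted.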